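Tutor, at the saddle point of this step, how far have the new bonds come, and does that go with the other steps of its class?

Let us take it from the drawing and look at what stands on the reacting atoms: `C[C:2](C)=[S+:6][O-:8].COC[C:4](C(=O)OC)=[CH2:7]>>COC[C@@:4]1(C(=O)OC)[C:2](C)(C)[S:6][O:8][CH2:7]1`.

The step drawn here, read from left to right, is a 1,3-dipolar cycloaddition of a sulfine (a thiocarbonyl oxide) to an alkene.

The molecule on the left is the sulfine. Its sulfur, S6, carries a formal positive charge and is joined by a double bond to C2 and by a single bond to O8, and O8 carries the formal negative charge. C2 bears two methyl groups and no hydrogen. The molecule on the right is the alkene, with its double bond between C4 and C7. C7 is a plain methylene end, with two hydrogens and no other group. C4 has no hydrogen and bears two groups: a methyl ester, attached through its carbonyl carbon, and a methoxymethyl group, attached through its methylene carbon.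

Now join the two molecules. C2-C4 forms, a new bond between the carbon with the two methyl groups and the carbon with the ester. O8-C7 forms, a new bond between the oxygen of the sulfine and the methylene end of the alkene. So two bonds form. C2-S6 drops to a single bond, and C4-C7 drops to a single bond. S6-O8 is drawn as a single bond on both sides of the reaction. The product carries no formal charges. In it, C2 is linked to S6, S6 to O8, O8 to C7, C7 to C4, and C4 to C2, so a ring closes. C2 keeps its two methyl groups, and C4 keeps its ester and its methoxymethyl group. C4 now has four different neighbours, and the product is drawn with one configuration at that carbon.

At the saddle point the reacting atoms form a ring of five atoms, and the calculation has this transition state as exo, with the ester's carbonyl group s-trans to the C4-C7 double bond. From that saddle point the path was followed down to both ends.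

How far a bond has come means the share that it has made of its change in Wiberg bond order between the path's two ends; energies are electronic, at B3LYP-D3(BJ)/def2-SVP, in the gas phase, counted from the complex of the two partners.

This step's barrier is 17.0 kcal/mol and its reaction energy -24.2 kcal/mol.

The saddle point in numbers: C2-C4 2.49 Å (bond order 0.26) and O8-C7 1.92 Å (bond order 0.47).

On the mean the two forming bonds have come 38% of their way at the saddle point; the 299 steps of its class computed alike show a median of 37%, eight of ten between 33% and 39%: this step lies at the upper edge of that span, within a point of its end.

These steps split at their median reaction energy, -30.6 kcal/mol: the more downhill half has its saddle points at a median of 36%, the other half at 38%: in this class the bonds have come less far at the saddle points of the more downhill steps; this step is of the less downhill half.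

Three classes computed alike, in the order of their median reaction energies, each with that median and with the median of how far the bonds have come at its saddle points: a 1,3-dipolar cycloaddition of a nitrile imine to an alkene, 273 steps: -56.0 kcal/mol, 23%; this step's class, 299 steps: -30.6 kcal/mol, 37%; an electrocyclic ring opening of a cyclobutenone to a vinylketene, 632 steps: -1.5 kcal/mol, 59%.

Within 4 points of the median of this step's class: there lie eight of ten or more of its steps, and so much a next step of the class has to allow for; less far the more downhill that next step is. Oxidised sulfur needs a larger basis than def2-SVP. With the geometries unchanged, a better level, ωB97M-V/def2-TZVP, gives this step a barrier of 25.0 kcal/mol and a reaction energy of -21.0 kcal/mol. At ωB97M-V/def2-TZVP the median reaction energy for this step's class would be about -27 kcal/mol in place of -30.6 kcal/mol.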